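`CC(C)[C:9]1=[C:6](Cl)[CH2:2][C:4](=[O:1])[CH2:5]1`

Notes to self on this ring. The ring has five atoms, and its double bond joins C9, which carries an isopropyl group, to C6, which carries a chlorine. C2 and C5 are methylene carbons, and each is bonded to the carbonyl carbon C4 on one side and to an alkene carbon on the other. The step as drawn: `CC(C)[C:9]1=[C:6](Cl)[CH2:2][C:4](=[O:1])[CH2:5]1>>CC(C)[C:9]([C:6](Cl)=[CH2:2])=[CH2:5].[C-:4]#[O+:1]`. As drawn, from left to right, this step is a cheletropic loss of carbon monoxide from a cyclic ketone to a diene. Reading the drawing: C2-C4 and C5-C4 break, C2-C6 and C9-C5 rise to double bonds, C6-C9 drops to a single bond, and C4-O1 rises to a triple bond. The chlorine and the isopropyl group end up on the two inner carbons of the diene.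

The forecaster reasoned that the saddle point would stretch two strong carbon-carbon single bonds at once and reorganise the ring. From the structures one would expect the chlorine and the isopropyl group to ease the barrier a little. For the balance of the two sides, the forecaster reasoned that two carbon-carbon sigma bonds would go, with one extra pi bond and a stronger carbon-oxygen bond in return. It expected that balance to come out uphill in electronic energy.

Now the height of the climb. The level is ωB97M-V/def2-TZVP//B3LYP-D3(BJ)/def2-SVP in the gas phase and the energies are given in electronic energy, unless something else is named; a barrier is counted from the reactant at its lowest located minimum. The saddle point stands at a barrier of 58.3 kcal/mol in electronic energy above the reactant at its lowest located minimum at ωB97M-V/def2-TZVP//B3LYP-D3(BJ)/def2-SVP in the gas phase. The blind forecast of 50.0 kcal/mol for the barrier in electronic energy above the reactant at its lowest located minimum at ωB97M-V/def2-TZVP//B3LYP-D3(BJ)/def2-SVP in the gas phase was 8.3 kcal/mol too low.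

The first correction comes next. With it the step has a barrier of 56.0 kcal/mol in electronic energy with zero-point energy above the reactant at its lowest located minimum at ωB97M-V/def2-TZVP//B3LYP-D3(BJ)/def2-SVP in the gas phase. Enthalpy is the following stop. Here the step shows a barrier of 56.2 kcal/mol in enthalpy above the reactant at its lowest located minimum at ωB97M-V/def2-TZVP//B3LYP-D3(BJ)/def2-SVP in the gas phase. Then harmonic free energy. The calculation arrives at a barrier of 56.6 kcal/mol in free energy (harmonic, 1 atm) above the reactant at its lowest located minimum at ωB97M-V/def2-TZVP//B3LYP-D3(BJ)/def2-SVP in the gas phase. Then the standard state gets switched. The switch leaves a barrier of 56.6 kcal/mol in free energy (harmonic, 1 M) above the reactant at its lowest located minimum at ωB97M-V/def2-TZVP//B3LYP-D3(BJ)/def2-SVP in the gas phase.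

The treatment of low modes after Grimme places each vibration's entropy between that of a harmonic oscillator and that of a free rotor, the softer the vibration the closer to the rotor, while zero-point energy and enthalpy stay harmonic. With this treatment the step has a barrier of 56.2 kcal/mol in free energy (low modes after Grimme, 1 atm) above the reactant at its lowest located minimum at ωB97M-V/def2-TZVP//B3LYP-D3(BJ)/def2-SVP in the gas phase. Its partner at the other standard state is a barrier of 56.2 kcal/mol in free energy (low modes after Grimme, 1 M) above the reactant at its lowest located minimum at ωB97M-V/def2-TZVP//B3LYP-D3(BJ)/def2-SVP in the gas phase.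

Last, where the step leads. The path closes on a 25.9 kcal/mol reaction energy in electronic energy between the minima at the two ends of the path at ωB97M-V/def2-TZVP//B3LYP-D3(BJ)/def2-SVP in the gas phase. Beside it stands a 30.2 kcal/mol reaction energy in electronic energy between the minima at the two ends of the path at B3LYP-D3(BJ)/def2-SVP in the gas phase. One more count remains, with the two sides taken apart. This count comes to a 27.6 kcal/mol reaction energy in electronic energy between the separate, relaxed molecules of the two sides at ωB97M-V/def2-TZVP//B3LYP-D3(BJ)/def2-SVP in the gas phase. The blind forecast of 18.0 kcal/mol for the reaction energy in electronic energy between the separate, relaxed molecules of the two sides at ωB97M-V/def2-TZVP//B3LYP-D3(BJ)/def2-SVP in the gas phase was 9.6 kcal/mol too low.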